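I start from the drawing: `CCC[C:8]([CH:4]=[CH2:7])=[N+:6]=[N-:9]>>CCC[C:8]1=[CH:4][CH2:7][N:9]=[N:6]1`. At first sight the forecaster thought that this open chain would simply close on itself. The methylene end C7 should reach for the terminal nitrogen N9. I commit to reading the atoms one by one.

As drawn, from left to right, this step is a 1,5-electrocyclisation of a vinyldiazo compound to a 3H-pyrazole.

C8 is the diazo carbon. It carries the propyl group, the vinyl group and N6. N9 sits at the outer end of the diazo unit, bonded to N6 alone. In the drawing N6 bears the formal plus charge and N9 the formal minus charge. C4 joins C8 to the methylene end C7. C7-N9 forms. C4-C8 rises to a double bond. C7-C4 drops to a single bond, and so does C8-N6. The reactant `C=CC(CCC)=[N+]=[N-]` is an open chain. The product `CCCC1=CCN=N1` holds a five-membered ring. In that ring both nitrogens are neutral, and a double bond joins them.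

Now the forecaster's road to a barrier. It reasoned that the cost would lie in two motions. The nearly linear diazo unit would have to bend at N6, and C7 would have to pyramidalise. The forecaster thought the propyl group on C8 would be too remote to change much. The forecaster judged that an open methylene end at C7 should keep the closure easy. The forecaster argued that a high-energy diazo group turning into a cyclic azo unit should make the step quite exothermic. It inferred that the transition state would be early. It also inferred that C7-N9 would still be long there and that the diazo unit would be only partly bent. The forecaster guessed a figure for the barrier and a distance for C7-N9.

I set that aside and turn to the calculation. Energies come first. Energies are given in electronic energy at B3LYP-D3(BJ)/def2-TZVP//B3LYP-D3(BJ)/def2-SVP in the gas phase, unless something else is named, and a barrier is counted from the reactant at its lowest located minimum.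

Where does the product stand against the reactant? For the whole step the calculation has a reaction energy of -7.9 kcal/mol in electronic energy between the separate, relaxed molecules of the two sides at B3LYP-D3(BJ)/def2-TZVP//B3LYP-D3(BJ)/def2-SVP in the gas phase.

How high is the climb to the saddle point? On the geometries optimised at B3LYP-D3(BJ)/def2-SVP, the saddle point's and those of the minima on both sides, the barrier in electronic energy above the reactant at its lowest located minimum in the gas phase comes to 25.2 kcal/mol at B3LYP-D3(BJ)/def2-SVP, 25.2 kcal/mol at PBE0-D3(BJ)/def2-SVP, 24.9 kcal/mol at ωB97M-V/def2-TZVP, 26.0 kcal/mol at ωB97X-D/6-311+G(d,p) and 25.3 kcal/mol at B3LYP-D3(BJ)/def2-TZVP. The blind forecast of 17.0 kcal/mol for the barrier in electronic energy above the reactant at its lowest located minimum at B3LYP-D3(BJ)/def2-TZVP//B3LYP-D3(BJ)/def2-SVP in the gas phase was 8.3 kcal/mol too low.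

Does a surrounding medium move that climb? I check one medium, then another. Going from the gas phase to the SMD (solvation model based on density) continuum model of acetonitrile at B3LYP-D3(BJ)/def2-SVP, in electronic energy, lowers the barrier, counted from the reactant at its lowest located minimum, by 1.2 kcal/mol. Going from the gas phase to the SMD (solvation model based on density) continuum model of toluene at B3LYP-D3(BJ)/def2-SVP, in electronic energy, moves the barrier, counted from the reactant at its lowest located minimum, by 0.9 kcal/mol, which counts as about the same.

Now I stop at the saddle point itself. The optimised structure has a single imaginary frequency of 527i cm-1. The path runs in one stage.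

The new bond is my next question. The closed ring has C7-N9 measuring 1.47 Å at the product end of the path. Back at the saddle point I find C7-N9 measuring 2.22 Å at the transition state. The forecast of 2.22 Å for C7-N9 was exactly right, which counts as a hit.

Then the electrons. I need one definition: the bond orders are of Wiberg's kind, in the IAO basis and the charges are IAO charges, at B3LYP-D3(BJ)/def2-SVP. I look at the two atoms of the new bond. For the methylene end I set a charge of -0.33 e on C7 at the reactant end of the path beside a charge of -0.34 e on C7 at the transition state. For the terminal nitrogen I set a charge of -0.14 e on N9 at the reactant end of the path beside a charge of -0.10 e on N9 at the transition state.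

How far have the bonds come? For the new bond I read C7-N9 with a bond order of 0.45. C7-N9 stands at 39% of its change in bond order. The remaining bonds stand at C4-C8 with a bond order of 1.43, C7-C4 with a bond order of 1.45 and N6-N9 with a bond order of 2.11. The blind forecast that the transition state would be early holds: the saddle point is early. This step's reaction energy is better taken from ωB97M-V/def2-TZVP, which on the same geometries gives -16.1 kcal/mol.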